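`C[C:3]1=[C:1](Br)[C:8](=O)[C:2](=[O:9])[N:7]1C`

Let us draw the ring on the board: five atoms, N7, C2, C8, C1 and C3. N7 carries a methyl group, C3 carries a methyl group, and C2 and C8 each carry a carbonyl oxygen. We have two members, the bromo member `C[C:3]1=[C:1](Br)[C:8](=O)[C:2](=[O:9])[N:7]1C` and the trifluoromethyl member `C[C:3]1=[C:1](C(F)(F)F)[C:8](=[O:10])[C:2](=[O:9])[N:7]1C`, and the one thing that differs is the group on C1.

Now the bonds. N7-C2 breaks, C2-C8 breaks, and C2 departs with O9 as carbon monoxide. As the ring opens, N7-C3 rises to a double bond, C8-C1 rises to a double bond, C2-O9 rises to a triple bond and C1-C3 drops to a single bond. What stays behind is an imine joined to a ketene, `C/[N:7]=[C:3](\C)[C:1](Br)=[C:8]=O` for the bromo member. C1 is the end of neither breaking bond. It is the neighbour of C8, and C8 is one end of C2-C8.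

From these structures the forecaster reasoned that C1 would take on the character of a ketene end carbon. It argued that the trifluoromethyl group would tolerate this well by withdrawing through the sigma framework. Bromine should sit less comfortably there, with lone pairs that would push density toward that end. The forecaster also expected the trifluoromethyl group to find more room as C8 straightened. It expected the trifluoromethyl member to have the lower barrier, with a limited gap since the group sat one atom away from the breaking bonds.

The level is ωB97M-V/def2-TZVP//B3LYP-D3(BJ)/def2-SVP in the gas phase and the energies are given in electronic energy, unless something else is named; a barrier is counted from the reactant at its lowest located minimum. As to the direction of the effect, the blind forecast that the trifluoromethyl member would have the lower barrier holds: the barrier in electronic energy above the reactant at its lowest located minimum at ωB97M-V/def2-TZVP//B3LYP-D3(BJ)/def2-SVP in the gas phase for the bromo member, 48.0 kcal/mol, is higher than that for the trifluoromethyl member, 45.3 kcal/mol. The blind forecast of 1.5 kcal/mol for the gap by which the trifluoromethyl member would lie below the other, both barriers taken in electronic energy above the reactant at its lowest located minimum at ωB97M-V/def2-TZVP//B3LYP-D3(BJ)/def2-SVP in the gas phase, came out 1.2 kcal/mol too small, which counts as a hit. Across the pair, the barrier in electronic energy above the reactant at its lowest located minimum at ωB97M-V/def2-TZVP//B3LYP-D3(BJ)/def2-SVP in the gas phase of the bromo member lies 2.7 kcal/mol above that of the trifluoromethyl member.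

Next we go to each member's transition state and ask about the two breaking bonds, N7-C2 and C2-C8. The bond orders are of Wiberg's kind, in the IAO basis, at B3LYP-D3(BJ)/def2-SVP. The two members are about the same in the mean share of their change in bond order that the two breaking bonds have made, the share of its change in bond order that N7-C2 has made, the share of its change in bond order that C2-C8 has made and the synchronicity, all at the transition state. For the place of the saddle point along the path, the transition state is late in both members.

What remains is the far end of the step, the ketene and carbon monoxide as separate molecules, where the reaction energy in electronic energy between the separate, relaxed molecules of the two sides at ωB97M-V/def2-TZVP//B3LYP-D3(BJ)/def2-SVP in the gas phase for the trifluoromethyl member, 32.6 kcal/mol, is lower than that for the bromo member, 36.7 kcal/mol. We close with the barriers on the geometry's own footing, and there the barrier in electronic energy above the reactant at its lowest located minimum at B3LYP-D3(BJ)/def2-SVP in the gas phase for the trifluoromethyl member, 48.4 kcal/mol, is lower than that for the bromo member, 50.7 kcal/mol.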